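Start with who sits where. The boron compound `[CH2:4]=[CH:9][CH2:3][B:6]1OCCO1` carries a five-membered ring holding two oxygens. Its boron, B6, also bears an allyl group through C3, and the alkene end of that group is C4. The ketone `N#CC[C:5](=[O:8])CC#N` has a cyanomethyl group on each side of its carbonyl carbon C5, and O8 is the carbonyl oxygen. The whole change as drawn is `C1CO[B:6]([CH2:3][CH:9]=[CH2:4])O1.N#CC[C:5](CC#N)=[O:8]>>N#CC[C:5](CC#N)([CH2:4][CH:9]=[CH2:3])[O:8][B:6]1OCCO1`.

The step drawn here, read from left to right, is an allylboration of a ketone with two like groups, in which the allyl group passes to the carbonyl carbon over a ring of six as boron passes to oxygen, giving a boron alkoxide.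

Reading the drawing, C4-C5 forms, B6-O8 forms and C3-B6 breaks. C4-C9 drops to a single bond, C9-C3 rises to a double bond, and O8-C5 drops to a single bond. At the saddle point the ring of six atoms is a boat: they lie roughly as in the boat form of cyclohexane, not as in its chair form.

The forecaster reasoned that the cyano groups would make C5 more electrophilic than in a simple dialkyl ketone and would lower the barrier. It reasoned that the ring oxygens would donate into the empty boron orbital, and that this would raise the barrier somewhat. The forecaster thought that the boat would cost something against the chair. The forecaster argued that the new boron-oxygen bond would be the main driving force. It expected a clearly downhill step, slightly less so than for an aldehyde because a tertiary centre would form near two cyano groups.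

Now for the numbers: barriers are counted from the separated molecules; unless something else is named they are given in electronic energy, in the gas phase, at ωB97M-V/def2-TZVP//B3LYP-D3(BJ)/def2-SVP. The calculation gives a 13.9 kcal/mol barrier in electronic energy above the separated molecules at ωB97M-V/def2-TZVP//B3LYP-D3(BJ)/def2-SVP in the gas phase. The blind forecast of 17.0 kcal/mol for the barrier in electronic energy above the separated molecules at ωB97M-V/def2-TZVP//B3LYP-D3(BJ)/def2-SVP in the gas phase came out 3.1 kcal/mol too high.

Next comes the level of theory. Keeping the structures of the saddle point and of the minima on both sides as B3LYP-D3(BJ)/def2-SVP gave them, the barrier in electronic energy above the separated molecules in the gas phase is 6.9 kcal/mol at B3LYP-D3(BJ)/def2-SVP, 7.3 kcal/mol at B3LYP-D3(BJ)/6-31G(d), 11.9 kcal/mol at M06-2X/6-311+G(d,p), 12.4 kcal/mol at M06-2X/def2-TZVP and 13.9 kcal/mol at ωB97M-V/def2-TZVP. Taking these in turn, in electronic energy in the gas phase, the change from B3LYP-D3(BJ)/def2-SVP to B3LYP-D3(BJ)/6-31G(d)//B3LYP-D3(BJ)/def2-SVP moves the barrier, counted from the separated molecules, by 0.4 kcal/mol, which counts as about the same. Next, in electronic energy in the gas phase, the change from B3LYP-D3(BJ)/def2-SVP to M06-2X/6-311+G(d,p)//B3LYP-D3(BJ)/def2-SVP raises the barrier, counted from the separated molecules, by 5.0 kcal/mol. Then, in electronic energy in the gas phase, the change from B3LYP-D3(BJ)/def2-SVP to M06-2X/def2-TZVP//B3LYP-D3(BJ)/def2-SVP raises the barrier, counted from the separated molecules, by 5.5 kcal/mol.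

Where does the step lead? The calculation lands on a reaction energy in electronic energy between the minima at the two ends of the path at B3LYP-D3(BJ)/def2-SVP in the gas phase that comes to -31.7 kcal/mol. It also delivers a reaction energy in electronic energy between the minima at the two ends of the path at ωB97M-V/def2-TZVP//B3LYP-D3(BJ)/def2-SVP in the gas phase that comes to -33.7 kcal/mol. The final entry is a reaction energy in electronic energy between the separate, relaxed molecules of the two sides at ωB97M-V/def2-TZVP//B3LYP-D3(BJ)/def2-SVP in the gas phase that comes to -44.5 kcal/mol. The blind forecast of -20.0 kcal/mol for the reaction energy in electronic energy between the separate, relaxed molecules of the two sides at ωB97M-V/def2-TZVP//B3LYP-D3(BJ)/def2-SVP in the gas phase came out 24.5 kcal/mol too high.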